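Bonds to make and break, read off `c1coc([CH2:6][OH:1])n1.C1CC1[N:7]=[CH2:3]>>c1coc([CH:6]=[O:1])n1.C1CC1[NH:7][CH3:3]`: H6-C3 and H1-N7 form, H6-C6 and O1-H1 break. As drawn, from left to right, this step is an uncatalysed transfer of two hydrogens from an alcohol to an imine. The alcohol is `[OH:1][CH2:6]c1ncco1`, a five-membered ring of three carbons, one oxygen and one nitrogen, with C6 attached to the ring carbon that stands between the ring oxygen and the ring nitrogen. C6 carries O1, H6 and one further hydrogen, and O1 carries H1. The imine is `[CH2:3]=[N:7]C1CC1`: C3 is a methylene end, and N7 carries a cyclopropyl group. On the alcohol side C6-O1 rises to a double bond, which gives the aldehyde `[O:1]=[CH:6]c1ncco1`, with one hydrogen on C6. On the imine side C3-N7 drops to a single bond, which gives the amine `[CH3:3][NH:7]C1CC1`: C3 is now a methyl carbon, and N7 has the former H1, C3 and the cyclopropyl group around it. No structure was relaxed in a solvent model: each such model acts on the gas-phase geometries as they are; each barrier stands above the separated molecules; every barrier here is an electronic energy at B3LYP-D3(BJ)/def2-SVP. From the gas phase to a conductor-like polarizable continuum model of toluene this step's barrier goes from 19.5 kcal/mol to 19.1 kcal/mol, a shift of -0.4 kcal/mol with the change of medium. In the class as counted, 167 steps, this change of medium moves the barrier by +0.8 kcal/mol in the median; +0.4 kcal/mol to +1.1 kcal/mol covers eight of ten steps; this step is one of the counted; it lies below that span. Turning to a further step of this class, the barrier in the gas phase plus 0.8 kcal/mol serves as the estimate of the one in the conductor-like model of toluene; the margin on that is 0.4 kcal/mol (so far does the span reach from its median); such a margin leaves the continuum model's own error aside. This step's barrier by the rule is 19.5 kcal/mol plus 0.8 kcal/mol, which is 20.3 kcal/mol; the calculation in the conductor-like model of toluene gives 19.1 kcal/mol, so that 1.2 kcal/mol lies between the two, outside the margin; had nothing been added, only 0.4 kcal/mol would lie between the two: this step is served better without the rule. B3LYP-D3(BJ)/def2-SVP puts this step's gas-phase barrier too low: on the same geometries ωB97M-V/def2-TZVP gives 31.6 kcal/mol.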